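`[CH:5]#[CH:1].[H]/N=[C:6](\N)[N:2](C)C`

C5 of ethyne carries the hydrogen H5 and is triple-bonded to C1, which bears a hydrogen of its own; C6 of the guanidine carries three nitrogens, namely an imine nitrogen with its hydrogen, an amino group and N2, the nitrogen of a dimethylamino group: `[CH:5]#[CH:1].[H]/N=[C:6](\N)[N:2](C)C>>C[N:2](C)[C:5]#[CH:1].[H]/N=[CH:6]\N`. The steps of one class all share one pattern of changing bonds between the same elements; in this step a carbon-hydrogen bond forms, a carbon-nitrogen bond forms, a carbon-hydrogen bond breaks and a carbon-nitrogen bond breaks; the members are steps that start from two molecules, taken from a public data set and computed anew. The class takes in which changing bonds share an atom and leaves out all else in a structure; in size the members go up to 9 non-hydrogen atoms. Ethyne is the bare alkyne, with two hydrogens as its sole substituents. In the guanidine, C6 bears no hydrogen: it is double-bonded to the imine nitrogen and single-bonded to the other two nitrogens, and N2 bears two methyl groups and no hydrogen. Neither reactant carries a formal charge as drawn, and neither contains a ring. The two carbons C5 and C6 exchange substituents: the C5-H5 bond breaks and a new C6-H5 bond forms, and the N2-C6 bond breaks and a new N2-C5 bond forms. At the saddle point, four of the five named atoms, C5, H5, C6 and N2, form a ring, and C1 lies outside it. The products are an ynamine, with N2 on the alkyne carbon C5, and formamidine, whose C6 now bears the former H5. Barriers from the separated molecules, in electronic energy, in the gas phase, on geometries optimised at B3LYP-D3(BJ)/def2-SVP. 85.6 kcal/mol at B3LYP/def2-SVP, 79.4 kcal/mol at B3LYP-D3(BJ)/def2-SVP: this step's barrier moves by -6.2 kcal/mol between the two. The class's own record, 60 steps computed alike: a median move of -6.4 kcal/mol, eight of ten from -8.8 kcal/mol to -4.9 kcal/mol: this step lies inside that span. The rule to carry over to a next step of this class computed alike: barrier at B3LYP/def2-SVP plus the class's median gives the barrier at B3LYP-D3(BJ)/def2-SVP, within 2.4 kcal/mol for eight of ten or more of the steps counted. If nothing is added, this step's barrier at B3LYP/def2-SVP is 6.2 kcal/mol off the one at B3LYP-D3(BJ)/def2-SVP; once the median is added the distance is 0.2 kcal/mol (the sum: 79.2 kcal/mol): within the allowance. This step belongs to the 60 steps counted.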